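The groups on the reacting atoms can be read from the drawing: `C[C:5](=[CH2:8])[CH2:7][S@:9](C)=[N:6]C(=O)C(F)F>>C[C:5]([CH2:8][N:6](C(=O)C(F)F)[S:9]C)=[CH2:7]`.

The step drawn here, read from left to right, is a [2,3] rearrangement of an allyl sulfilimine to an N-allyl sulfenamide.

What surrounds the reacting atoms in the reactant? S9 carries a methyl group and the methylene carbon C7, and a double bond joins it to N6. N6 carries a difluoroacetyl group, attached through its carbonyl carbon. C7 is joined to C5, which bears a methyl group and is doubly bonded to the terminal methylene carbon C8. S9 is drawn as a stereocentre.

Which bonds change? C8-N6 forms and C7-S9 breaks. C5-C7 rises to a double bond, and C8-C5 drops to a single bond. The sulfur-nitrogen bond, drawn double in the reactant, is drawn single in the product.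

What does the product carry at these atoms? N6 bears three groups: the methylene carbon C8, the difluoroacetyl group and S9. S9 has two bonds, one to N6 and one to its methyl group, and is drawn with no stereo mark. C7 is the terminal methylene carbon of the new alkene.

A solvent model enters by single points alone, on the geometries optimised in the gas phase; every barrier here is an electronic energy at B3LYP-D3(BJ)/def2-SVP; a barrier is counted from the reactant at its lowest located minimum.

For this step the calculation gives a barrier of 16.3 kcal/mol in a conductor-like polarizable continuum model of acetonitrile and of 15.5 kcal/mol in the SMD (solvation model based on density) continuum model of acetonitrile; that makes a shift of -0.8 kcal/mol.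

In the class as counted, 70 steps, the median shift of the barrier is -0.7 kcal/mol; eight of ten lie between -0.8 kcal/mol and -0.4 kcal/mol; this step, itself counted, lies at the lower edge of that span.

When a further step of the class is taken up, take 0.7 kcal/mol off the value in the conductor-like model of acetonitrile, and the result estimates that step's barrier in the SMD model of acetonitrile, the margin being 0.3 kcal/mol (so far does the span reach from its median); what the margin covers is the shift's spread among the counted steps, not a model's error.

For the step at hand, 16.3 kcal/mol less 0.7 kcal/mol gives 15.6 kcal/mol, while the SMD model of acetonitrile gives 15.5 kcal/mol, a distance of 0.1 kcal/mol, inside the margin; with nothing taken off the gap would be 0.8 kcal/mol. On the same geometries the more reliable ωB97M-V/def2-TZVP puts this step's gas-phase barrier 12.5 kcal/mol higher than B3LYP-D3(BJ)/def2-SVP does.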